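`CC(C)=[N+:9]([O-:7])[CH2:2]N`

Both reactants carry the same core: a nitrogen N9 with a formal positive charge, doubly bonded to a carbon that bears two methyl groups, and singly bonded to an oxide oxygen O7 and to a methylene carbon C2. The amino member is `CC(C)=[N+:9]([O-:7])[CH2:2]N` and the methyl member is `CC(C)=[N+:9]([O-:7])[CH2:2]C`. In the products, `CC(C)=[N:9][O:7][CH2:2]N` and `CC(C)=[N:9][O:7][CH2:2]C`, the methylene carbon sits on oxygen. Between the drawn structures C2-O7 forms and C2-N9 breaks. The one group that differs, amino or methyl, stands directly on C2, the atom that takes part in both changing bonds.

From the structures alone, the forecaster reasoned that a carbon bridging nitrogen and oxygen would be short of electrons at the saddle point. It reasoned that a group on C2 able to feed electron density into that carbon should help the shift. The forecaster argued that the lone pair of the amino nitrogen would do this strongly, while the methyl group was expected to give only weak support. The forecaster thought that a contact between an amino hydrogen and O7 in the reactant, and the inductive pull of the amino group, might take back part of the advantage. It therefore expected the amino member to have the clearly lower barrier.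

A word on the energies that follow: barriers are counted from the reactant as the data set optimised it on its own; unless something else is named they are given in electronic energy, in the gas phase, at B3LYP-D3/TZVP. The energies are the RGD1 data set's own, at B3LYP-D3/TZVP; the set assigned each saddle point to its reaction with a trained classifier and reports no path followed from any of them at a DFT level; bond orders and charges are ours, at B3LYP-D3(BJ)/def2-SVP on the data set's geometries. As to which member comes out below the other, the blind forecast that the amino member would have the lower barrier holds: the barrier in electronic energy at B3LYP-D3/TZVP in the gas phase (above the reactant as the data set optimised it on its own) for the amino member, 47.3 kcal/mol, is lower than that for the methyl member, 65.9 kcal/mol. On the size of the difference, the blind forecast of 8.0 kcal/mol for the gap by which the amino member would lie below the other, both barriers taken in electronic energy at B3LYP-D3/TZVP in the gas phase (above the reactant as the data set optimised it on its own), came out 10.6 kcal/mol too small. Set side by side in the calculation, the barrier in electronic energy at B3LYP-D3/TZVP in the gas phase (above the reactant as the data set optimised it on its own) of the amino member lies 18.6 kcal/mol below that of the methyl member.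

Now the two saddle points, bond by bond; by bond order is meant the Wiberg bond order in the IAO basis, at B3LYP-D3(BJ)/def2-SVP on the data set's geometries. The varied group stands on C2, and the bond that C2 gives up is C2-N9. For this bond, the share of its change in bond order that C2-N9 has made at the transition state of the methyl member, 53%, is smaller than that at the transition state of the amino member, 81%. The other bond at C2 is the new one to oxygen, and here the share of its change in bond order that C2-O7 has made at the transition state of the amino member, 17%, is smaller than that at the transition state of the methyl member, 33%. Within each member the two bonds can be set against one another: C2-N9 is further along than C2-O7 at the transition state of the amino member, and at the transition state of the methyl member, C2-N9 is further along than C2-O7. How evenly the two bonds change is expressed by the synchronicity: the synchronicity at the transition state of the amino member, 0.35, is smaller than that at the transition state of the methyl member, 0.77. Averaged over both bonds, the mean share of their change in bond order that the two forming and breaking bonds have made at the transition state of the methyl member, 43%, is smaller than that at the transition state of the amino member, 49%, and the transition state is central in both members. For the two sides of the step, the reaction energy in electronic energy at B3LYP-D3/TZVP in the gas phase (between the molecules of the two sides, each as the data set optimised it on its own) for the amino member, -9.1 kcal/mol, is lower than that for the methyl member, -6.1 kcal/mol.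

What does the share of change in C2-O7 at the transition state go with in the barrier?

In this pair the lower barrier in electronic energy at B3LYP-D3/TZVP in the gas phase goes with the smaller share of its change in bond order that C2-O7 has made at the transition state.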